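Notes on this one, starting from what the forecaster had in hand: the structures, the bonds that change, the level, the medium and what was asked. It had no number from the calculation: no energy, no length, no charge.

The step as drawn: `c1ccc([N-:9][N+:6]#[CH:2])cc1.CN(C)C(=O)[C:4]#[CH:8]>>CN(C)C(=O)[c:4]1[n:9](-c2ccccc2)[n:6][cH:2][cH:8]1`. As drawn, from left to right, this step is a 1,3-dipolar cycloaddition of a nitrile imine to an alkyne. Partner A is `[CH:2]#[N+:6][N-:9]c1ccccc1`, which bears C2, N6 and N9, and partner B is `[CH:8]#[C:4]C(=O)N(C)C`, which bears C4 and C8.

Reading the labels: C2 carries one hydrogen and sits at one end of the chain C2, N6, N9. N9, at the other end, carries the phenyl group. As drawn, N6 has the formal positive charge and N9 the formal negative charge. C8 is the alkyne carbon with the hydrogen, and C4 is the alkyne carbon with the dimethylamide group. In the reactants C2-N6 and C8-C4 are drawn as triple bonds, and in the product both sit inside the ring. Two bonds form, C2-C8 and N9-C4, and they close a ring of five atoms: C2, N6, N9, C4 and C8. The product has no formal charges left, and its amide-bearing C4 stands next to the phenyl-bearing N9.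

The forecaster thought the frontier orbital of the dipole would be largest on C2. It reasoned that C2 would be the nucleophilic end and would reach for C8 as the most electrophilic alkyne carbon. The forecaster judged N9 to be the less nucleophilic end, flanked by a phenyl ring and facing the amide-bearing C4. It expected C2-C8 to be the tighter contact at the saddle point and N9-C4 to be the looser one. The forecaster argued that the dipole would be high in energy and strongly polarised, and that the amide would lower the acceptor orbital of the alkyne. The barrier above the separated molecules should come down with both of these. With a strongly exothermic ring closure and one bond only begun, the forecaster expected an early transition state.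

Three questions remain for the calculation: how long the two contacts are, where on the path the saddle point sits, and how high the climb is.

Start with the saddle point, which has a single imaginary frequency of 362i cm-1. The path runs in one stage. The optimised structure has C2-C8 at 2.29 Å at the transition state; the forecast of 2.20 Å for C2-C8 came out 0.09 Å too short, which counts as a hit. At the nitrogen end sits N9-C4 at 2.58 Å, and the forecast of 2.75 Å for N9-C4 came out 0.17 Å too long. For scale, the path ends with C2-C8 at 1.42 Å at the product end of the path and N9-C4 at 1.38 Å.

Now the motion across the saddle point. Of the stretching of the two forming bonds in the imaginary mode, C2-C8 makes up 87%.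

Next: how far have the bonds come? For this, the charges are IAO charges and the bond orders are of Wiberg's kind, in the IAO basis, at B3LYP-D3(BJ)/def2-SVP. The forming bonds have a C2-C8 bond order of 0.24 at the transition state and an N9-C4 bond order of 0.12. The frameworks of the partners have an N6-N9 bond order of 1.46, a C2-N6 bond order of 2.12 and a C8-C4 bond order of 2.61. In terms of progress, C2-C8 stands at 18% of its change in bond order, and N9-C4 stands at 10% of its change in bond order. The two forming bonds have made 14% of their change in bond order on average, with a synchronicity of 0.71 at the transition state. The blind forecast that the transition state would be early holds: the transition state is early. On the sequence of the two bonds, along the path C2-C8 changes before N9-C4.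

Then charge. Partner A has given up 0.07 e of charge at the transition state, and partner B has taken up 0.07 e of charge at the transition state. For the frontier orbitals, the gap from the HOMO of partner B to the LUMO of partner A at B3LYP-D3(BJ)/def2-SVP, 5.3 eV, is larger than the gap from the HOMO of partner A to the LUMO of partner B at B3LYP-D3(BJ)/def2-SVP, 5.0 eV.

Now the climb. Energies are given in electronic energy at ωB97M-V/def2-TZVP//B3LYP-D3(BJ)/def2-SVP in the gas phase and a barrier is counted from the separated molecules, unless something else is named. Bending the partners into shape has a price: the electronic distortion energy of partner A at B3LYP-D3(BJ)/def2-SVP in the gas phase, 8.0 kcal/mol, is larger than that of partner B, 4.1 kcal/mol. Set against that price stands an electronic interaction energy of -14.4 kcal/mol between the two distorted partners at the transition state at B3LYP-D3(BJ)/def2-SVP in the gas phase. The reaction as a whole comes with a reaction energy of -112.6 kcal/mol at ωB97M-V/def2-TZVP//B3LYP-D3(BJ)/def2-SVP in the gas phase, in electronic energy, between the separate, relaxed molecules of the two sides. One figure for the climb is a barrier of 3.2 kcal/mol at ωB97X-D/def2-TZVP//B3LYP-D3(BJ)/def2-SVP in the gas phase, in electronic energy, above the separated molecules. The home figure is a barrier of 2.0 kcal/mol at ωB97M-V/def2-TZVP//B3LYP-D3(BJ)/def2-SVP in the gas phase, in electronic energy, above the separated molecules. The blind forecast of 9.5 kcal/mol for the barrier in electronic energy above the separated molecules at ωB97M-V/def2-TZVP//B3LYP-D3(BJ)/def2-SVP in the gas phase came out 7.5 kcal/mol too high.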